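All right, let us gather at the board and read the two partners as drawn. The left partner is `FC(F)[C:5]#[N+:4][S-:7]`. A difluoromethyl group sits on C5, and C5 is triply bonded to N4. N4 carries the formal positive charge and is joined to S7, which carries the formal negative charge. The other partner is `CO[C@H](C)[CH:8]=[O:9]`. C8 is an aldehyde carbon: it holds one hydrogen and a double bond to O9. Next to C8 stands a stereocentre with a methoxy group and a methyl group on it.

The drawn product is `CO[C@H](C)[C@H:8]1[C:5](C(F)F)=[N:4][S:7][O:9]1`. It holds a five-membered ring and carries no formal charges. Going round that ring we pass C8, C5, N4, S7 and O9. Two bonds form, C5-C8 and S7-O9. C8-O9 drops to a single bond. C5-N4 is drawn triple on the left and double on the right. C5 keeps its difluoromethyl group, C8 keeps its hydrogen, and C8 is drawn as a new stereocentre in the product.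

The step drawn here, read from left to right, is a 1,3-dipolar cycloaddition of a nitrile sulfide to a carbonyl group. This way round is computed here as a rival to the other one; whether partners of these two kinds take it in an experiment is not said here.

For everything that comes, energies are given in electronic energy at B3LYP-D3(BJ)/def2-SVP in the gas phase, unless something else is named, and a barrier is counted from the complex of the two partners. We add that the bond orders are of Wiberg's kind, in the IAO basis.

Take the two pairs of atoms that those bonds join, C5 with C8 and S7 with O9. At 2% of the stretch of the path in which the bonds change the electronic energy at B3LYP-D3(BJ)/def2-SVP in the gas phase is 5.5 kcal/mol above the complex of the two partners, with C5-C8 at 2.58 Å (bond order 0.06), S7-O9 at 2.89 Å (0.04).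

Where does the transition state lie? The transition state lies at 49% of the stretch of the path in which the bonds change. How high does it stand? The calculation puts a 15.3 kcal/mol barrier in electronic energy above the complex of the two partners at B3LYP-D3(BJ)/def2-SVP in the gas phase on this step. Beside it stands a 16.8 kcal/mol barrier in electronic energy above the complex of the two partners at ωB97M-V/def2-TZVP//B3LYP-D3(BJ)/def2-SVP in the gas phase.

By bond order, how far have the two forming bonds come at the transition state? The two forming bonds have made 38% of their change in bond order at the transition state, on average: by that measure (under 40% early, over 60% late) it is early; where it lies on the way, in per cent of the stretch, is another measure.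

Back to C5-C8 and S7-O9 at that place on the path. At 49% of the stretch of the path in which the bonds change the electronic energy at B3LYP-D3(BJ)/def2-SVP in the gas phase is 15.3 kcal/mol above the complex of the two partners, with C5-C8 at 1.98 Å (bond order 0.43), S7-O9 at 2.47 Å (0.27).

The point at 49% of that stretch is not the path's end: its energy stands 29.4 kcal/mol above the minimum at the product end of the path. For this step we have a reaction energy in electronic energy between the minima at the two ends of the path at B3LYP-D3(BJ)/def2-SVP in the gas phase that comes to -14.1 kcal/mol. With the geometries unchanged, a better level, ωB97M-V/def2-TZVP, gives this step a reaction energy of -27.7 kcal/mol.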